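In the azomethine ylide `C/[N+:5]([CH2-:1])=[CH:9]/[C:4](C)=O`, N5 bears a methyl group and a formal positive charge; it is joined to C1, a methylene end with a formal negative charge, and by a double bond to C9. C9 carries one hydrogen and the acetyl group, attached through its carbonyl carbon C4. In the alkene `CN(C)[CH:7]=[CH2:6]`, C7 carries one hydrogen and a dimethylamino group, and C6 is a methylene end. These two molecules give `CN(C)[C@H:7]1[CH2:1][N:5](C)[C@H:9]([C:4](C)=O)[CH2:6]1`. As drawn, from left to right, this step is a 1,3-dipolar cycloaddition of an azomethine ylide to an alkene. Two bonds form: C9-C6, which joins the acetyl-bearing carbon of the ylide to the methylene end of the alkene, and C1-C7, which joins the methylene end of the ylide to the amino-bearing carbon of the alkene. C6-C7 drops to a single bond. The double bond of the ylide at C9 ends as a single bond to N5, and the drawn product has no formal charges. The product is a five-membered ring of C1, N5, C9, C6 and C7, with stereocentres at C7 and C9. One level serves throughout, B3LYP-D3(BJ)/def2-SVP, and the energies are electronic; each barrier stands above the separated molecules; nothing was optimised in a solvent model: the gas-phase geometries are kept, and the energy in such a model is computed on them as they are. The path computed for this step runs through the endo saddle point. In the gas phase this step's barrier is 9.3 kcal/mol; in a conductor-like polarizable continuum model of acetonitrile it is 13.4 kcal/mol; the shift with the change of medium is +4.1 kcal/mol. Across the 168 steps counted in this class, eight of ten shifts lie from +1.6 kcal/mol to +3.5 kcal/mol, around a median of +2.4 kcal/mol; this step belongs to those counted and lies above that span. With a further step of the class in view, add 2.4 kcal/mol to the value in the gas phase, and the result estimates that step's barrier in the conductor-like model of acetonitrile, the margin being 1.1 kcal/mol, the farthest that the span runs from its median; that margin is on the change of medium alone. Worked through for this step, 9.3 kcal/mol plus 2.4 kcal/mol equals 11.7 kcal/mol; the barrier computed in the conductor-like model of acetonitrile is 13.4 kcal/mol; the gap, 1.7 kcal/mol, lies outside the margin; the barrier in the gas phase, left as it is, lies 4.1 kcal/mol from the value computed in the conductor-like model of acetonitrile.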